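Question: what number is the barrier of the step `O=C1CC[N+:5](=[CH2:2])[N-:1]1.CC/[CH:6]=[N:4]/C>>CC[C@@H:6]1[N:1]2C(=O)CC[N:5]2[CH2:2][N:4]1C`, when one saddle point can be quoted in several ways?

In the dipole `[CH2:2]=[N+:5]1CCC(=O)[N-:1]1`, N5 bears a formal positive charge and a double bond to the methylene carbon C2. Its ring neighbour N1 bears a formal negative charge and is bonded to the carbon of the ring carbonyl group. In the partner imine `CC/[CH:6]=[N:4]/C`, C6 bears the ethyl group and a hydrogen, and N4 bears the methyl group. Two bonds form, C2-N4 and N1-C6, while C2-N5 and N4-C6 each drop to a single bond.

As drawn, from left to right, this step is a 1,3-dipolar cycloaddition of an azomethine imine to an imine.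

The saddle point in question has the exo shape. How high does it stand above the separated molecules? How far does that number move with the kind of energy, and how far with the level of theory?

The setting, unless another is named: electronic energy, ωB97M-V/def2-TZVP//B3LYP-D3(BJ)/def2-SVP, the gas phase, with a barrier measured from the separated molecules. On that footing the calculation gives a barrier that comes to 6.6 kcal/mol above the separated molecules, in electronic energy at ωB97M-V/def2-TZVP//B3LYP-D3(BJ)/def2-SVP in the gas phase.

The kinds of energy come next, starting from this bare value. Zero-point energy is the energy of vibration that a molecule retains even at absolute zero. Including it, the step has a barrier that comes to 8.6 kcal/mol above the separated molecules, in electronic energy with zero-point energy at ωB97M-V/def2-TZVP//B3LYP-D3(BJ)/def2-SVP in the gas phase. Passing to enthalpy brings a barrier that comes to 7.9 kcal/mol above the separated molecules, in enthalpy at ωB97M-V/def2-TZVP//B3LYP-D3(BJ)/def2-SVP in the gas phase. Passing to free energy brings a barrier that comes to 22.6 kcal/mol above the separated molecules, in free energy (harmonic, 1 atm) at ωB97M-V/def2-TZVP//B3LYP-D3(BJ)/def2-SVP in the gas phase. A separate treatment of the low modes yields a barrier that comes to 22.5 kcal/mol above the separated molecules, in free energy (low modes after Grimme, 1 atm) at ωB97M-V/def2-TZVP//B3LYP-D3(BJ)/def2-SVP in the gas phase. The choice of standard state then comes in, and the computed value is a barrier that comes to 20.7 kcal/mol above the separated molecules, in free energy (harmonic, 1 M) at ωB97M-V/def2-TZVP//B3LYP-D3(BJ)/def2-SVP in the gas phase. With both choices made, the saddle point stands at a barrier that comes to 20.6 kcal/mol above the separated molecules, in free energy (low modes after Grimme, 1 M) at ωB97M-V/def2-TZVP//B3LYP-D3(BJ)/def2-SVP in the gas phase.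

What happens when the geometries stay and the level of theory changes? With the saddle point and the minima on both sides kept as optimised at B3LYP-D3(BJ)/def2-SVP, the barrier in electronic energy above the separated molecules in the gas phase comes to 2.5 kcal/mol at B3LYP-D3(BJ)/def2-SVP, 5.0 kcal/mol at M06-2X/6-311+G(d,p), 3.2 kcal/mol at ωB97X-D/def2-SVP and 6.6 kcal/mol at ωB97M-V/def2-TZVP. Taken singly, going from B3LYP-D3(BJ)/def2-SVP to M06-2X/6-311+G(d,p)//B3LYP-D3(BJ)/def2-SVP, in electronic energy in the gas phase, raises the barrier, counted from the separated molecules, by 2.5 kcal/mol. In the same way, going from B3LYP-D3(BJ)/def2-SVP to ωB97X-D/def2-SVP//B3LYP-D3(BJ)/def2-SVP, in electronic energy in the gas phase, moves the barrier, counted from the separated molecules, by 0.7 kcal/mol: the two values count as about the same.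

Where does the step lead? The step has a reaction energy of -28.0 kcal/mol between the minima at the two ends of the path, in electronic energy at ωB97M-V/def2-TZVP//B3LYP-D3(BJ)/def2-SVP in the gas phase. The path shows a reaction energy of -23.7 kcal/mol between the minima at the two ends of the path, in electronic energy at B3LYP-D3(BJ)/def2-SVP in the gas phase.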